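`C[C:3](=[O:2])[C:10](c1cccnc1)=[C:4]=[O:7].CO[C:1]#[CH:9]>>CO[c:1]1[c:4](=[O:7])[c:10](-c2cccnc2)[c:3](C)[o:2][cH:9]1`

`COC(OC)[C:10](=[C:4]=[O:7])[C:3](C)=[O:2].CO[C:1]#[CH:9]>>COC(OC)[c:10]1[c:4](=[O:7])[c:1](OC)[cH:9][o:2][c:3]1C`

One class holds both reactions shown: taken from left to right as drawn, either one is a [4+2] cycloaddition of an alpha-oxoketene with an alkyne to a 4H-pyran-4-one.

The two structures part at one place: C10 of the alpha-oxoketene carries a 3-pyridyl ring in the 3-pyridyl member and a dimethoxymethyl group in the dimethoxymethyl member. The left-hand side of each reaction holds two molecules. One is that alpha-oxoketene, in which C10 is double-bonded to C4, C4 is double-bonded to O7, and C10 is also joined to C3, the acetyl carbon with its double bond to O2. The other is the alkyne, common to both members, with a triple bond C9-C1, a methoxy group on C1 and a hydrogen on C9. The right-hand side of each reaction holds one molecule with a six-membered ring. That ring runs O2, C3, C10, C4, C1, C9 and back to O2. Two bonds are new on the right-hand side: O2-C9 forms and C4-C1 forms. No pair of atoms bonded on the left-hand side is unbonded on the right-hand side. What is gone is multiple bonding: O2-C3 drops to a single bond, C10-C4 drops to a single bond, and C9-C1 is a double bond on the right-hand side, while C3-C10 rises to a double bond. The changed group stands on C10 on both sides. On the left-hand side that carbon joins C4 and C3; on the right-hand side it is the ring carbon between them. The group therefore sits on an atom whose bonds change, next to C4, one end of the new bond C4-C1, and further off from O2-C9.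

The four reaction energies are electronic energies, computed at B3LYP-D3(BJ)/def2-SVP; for both members the reaction energy is taken between the separate, relaxed molecules of the two sides, right-hand side less left-hand side; lower means further towards the negative; at 1.0 kcal/mol or less apart, two reaction energies are too close to call; the same structures, those optimised in the gas phase, are used in both media.

In the gas phase the 3-pyridyl member shows a reaction energy of -68.1 kcal/mol, the dimethoxymethyl member one of -66.8 kcal/mol; the 3-pyridyl member's reaction energy is the lower of the two, by 1.3 kcal/mol.

The reaction energies in a conductor-like polarizable continuum model of acetonitrile are -68.4 kcal/mol (the 3-pyridyl member) and -66.3 kcal/mol (the dimethoxymethyl member): the 3-pyridyl member is lower in reaction energy by 2.1 kcal/mol.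

On paper, the dimethoxymethyl member's reaction forwards and the 3-pyridyl member's backwards add up to an exchange, whose energy is the dimethoxymethyl member's reaction energy less the 3-pyridyl member's.

The step from the gas phase to the conductor-like model of acetonitrile changes the reaction energy of the 3-pyridyl member by -0.3 kcal/mol and that of the dimethoxymethyl member by +0.5 kcal/mol; the difference was +1.3 kcal/mol and becomes +2.1 kcal/mol: a change of 0.8 kcal/mol.

The count for this class covers 333 pairs built from 229 reactions: the median shift of a reaction energy is 0.9 kcal/mol in size, the median change of a difference 0.4 kcal/mol; eight in ten differences change by 1.1 kcal/mol or less; a lower member is named in the gas phase in 217 pairs; in the conductor-like model of acetonitrile that member stays lower in 196, gives way in 1, and the call is too close in 20; that count includes this pair.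

If a further pair from the class is to be judged, take the difference in the conductor-like model of acetonitrile to be its value in the gas phase: within 1.1 kcal/mol of that value eight times out of ten; the lower member stays the lower in 196 of 217 pairs that can be ranked; for a single reaction energy the median shift is 0.9 kcal/mol, two times the difference's 0.4 kcal/mol or more; whether the continuum model is right in itself, these counts do not say.

For this pair the rule is off by 0.8 kcal/mol, a miss within the 1.1 kcal/mol that covers eight pairs in ten; and the 3-pyridyl member keeps the lower reaction energy from the gas phase to the conductor-like model of acetonitrile.

How often such an estimate holds was counted on some computed cases of the class; for further cases it may hold less often.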